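`C/[N:7]=[CH:5]/[C:2](C#N)=[C:3](C)[CH3:1]>>C[NH:7]/[CH:5]=[C:2](/C#N)[C:3](C)=[CH2:1]`

`C/[N:7]=[CH:5]/[C:2](C1CCC1)=[C:3](C)[CH3:1]>>C[NH:7]/[CH:5]=[C:2](/C1CCC1)[C:3](C)=[CH2:1]`

As drawn, from left to right, either reaction is a [1,5] sigmatropic shift of hydrogen from a methyl group, cis to the imine carbon and facing the lone pair of nitrogen, to the nitrogen of a 1-azadiene, giving a dienamine.

What stays the same in the cyano member and the cyclobutyl member is the reacting frame: a chain of N7, C5, C2 and C3, with a double bond between N7 and C5 and another between C2 and C3. N7 carries a methyl group, and C5 carries one hydrogen. C3 carries two methyl groups. One of these is C1, and H1 is one of its hydrogens. In both members the H1-N7 bond forms and the H1-C1 bond breaks. C1-C3 rises to a double bond, C3-C2 drops to a single bond, C2-C5 rises to a double bond, and C5-N7 drops to a single bond. The one group that is changed stands on C2: the cyano member has a cyano group there, and the cyclobutyl member has a cyclobutyl group, attached through one ring carbon. That ring has four carbon atoms. C2 has no bond to H1 on either side of the reaction. C5 lies between C2 and N7, and C3 lies between C2 and C1. Each product is a dienamine: N7 bears the former H1 and the methyl group, and C1 is a methylene end.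

The zero of both barriers is the reactant at its lowest located minimum; a gap is called only where it is larger than 1.0 kcal/mol; both media use one set of geometries, optimised in the gas phase; every barrier below is an electronic energy at B3LYP-D3(BJ)/def2-SVP.

The cyano member's barrier stands at 23.3 kcal/mol and the cyclobutyl member's at 23.8 kcal/mol in the gas phase; the gap, 0.5 kcal/mol, is too close to call.

In a conductor-like polarizable continuum model of acetonitrile the barrier is 22.4 kcal/mol for the cyano member and 24.0 kcal/mol for the cyclobutyl member; the cyano member's is the lower by 1.6 kcal/mol.

From the gas phase to the conductor-like model of acetonitrile the cyano member's barrier moves by -0.9 kcal/mol and the cyclobutyl member's by +0.2 kcal/mol; the gap, the cyclobutyl member's barrier less the cyano member's, goes from +0.5 kcal/mol to +1.6 kcal/mol: a move of 1.1 kcal/mol.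

Over 163 counted pairs, made of 135 reactions of this class, by size, the median move is 0.5 kcal/mol for a barrier and 0.4 kcal/mol for a gap, and eight gaps of ten move by 1.0 kcal/mol or less; of the 91 pairs whose gap is called in the gas phase, the order in the conductor-like model of acetonitrile is the same in 85, the reverse in none and too close to call in 6; this pair is among those counted.

For a further pair of this class, take the gap in the gas phase as the estimate of the gap in the conductor-like model of acetonitrile, usually to within 1.0 kcal/mol; a single barrier moves further, though by less than twice as much: 0.5 kcal/mol in the median against 0.4 kcal/mol; what is counted is what the change of medium does to a pair's gap, not the error of the continuum model.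

This pair's gap moves by 1.1 kcal/mol, beyond the allowance of 1.0 kcal/mol; in the gas phase the two are too close to call; in the conductor-like model of acetonitrile the cyano member has the lower barrier.

How often such an estimate holds was counted on some computed cases of the class; for further cases it may hold less often.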